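`C/[CH:6]=[CH:1]/[CH2:7][O:9]/[CH:2]=[CH:8]\C(=O)C(F)(F)F`

The bonds change within a ring of six atoms: C6, C1, C7, O9, C2 and C8. In the reactant `C/[CH:6]=[CH:1]/[CH2:7][O:9]/[CH:2]=[CH:8]\C(=O)C(F)(F)F` five of the links of this ring are already bonds, running from C6 through C1, C7, O9 and C2 to C8; only the two ends, C8 and C6, are unconnected. C6 bears a methyl group, and C8 bears the trifluoroacetyl group. On the way to `C[C@H:6]([CH:1]=[CH2:7])[C@@H:8](C(=O)C(F)(F)F)[CH:2]=[O:9]`, C8-C6 forms and O9-C7 breaks. C2-O9 rises to a double bond, giving the aldehyde, and C7-C1 rises to a double bond, giving the terminal vinyl group. C8-C2 drops to a single bond, and C1-C6 drops to a single bond. At the transition state the six reacting atoms adopt a chair, and the carbonyl of the trifluoroacetyl group is s-cis to the reacting C8-C2 double bond.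

How high is the barrier of this step, and what becomes of that number when the kind of energy is changed? A convention is needed to begin with: barriers are counted from the reactant at its lowest located minimum; unless something else is named they are given in electronic energy, in the gas phase, at ωB97M-V/def2-TZVP//B3LYP-D3(BJ)/def2-SVP. For the saddle point the calculation gives a barrier of 31.4 kcal/mol in electronic energy above the reactant at its lowest located minimum at ωB97M-V/def2-TZVP//B3LYP-D3(BJ)/def2-SVP in the gas phase. This is the bare difference between two points on the potential surface, with the nuclei at rest. Zero-point energy is the vibrational energy that a molecule keeps even in its lowest quantum state, obtained from its vibrational frequencies. Once it is included, going from electronic energy to electronic energy with zero-point energy at B3LYP-D3(BJ)/def2-SVP in the gas phase lowers the barrier, counted from the reactant at its lowest located minimum, by 1.5 kcal/mol. The thermal terms come next, and going from electronic energy to enthalpy at B3LYP-D3(BJ)/def2-SVP in the gas phase lowers the barrier, counted from the reactant at its lowest located minimum, by 2.0 kcal/mol. The saddle point then stands at a barrier of 29.4 kcal/mol in enthalpy above the reactant at its lowest located minimum at ωB97M-V/def2-TZVP//B3LYP-D3(BJ)/def2-SVP in the gas phase. What does the treatment of the low vibrational modes do to the free energy? With the correction for those modes the result is a barrier of 30.9 kcal/mol in free energy (low modes after Grimme, 1 atm) above the reactant at its lowest located minimum at ωB97M-V/def2-TZVP//B3LYP-D3(BJ)/def2-SVP in the gas phase. The standard state remains to be considered, and at the other one the computed value is a barrier of 30.9 kcal/mol in free energy (low modes after Grimme, 1 M) above the reactant at its lowest located minimum at ωB97M-V/def2-TZVP//B3LYP-D3(BJ)/def2-SVP in the gas phase. With all modes taken as harmonic, the step has a barrier of 31.6 kcal/mol in free energy (harmonic, 1 atm) above the reactant at its lowest located minimum at ωB97M-V/def2-TZVP//B3LYP-D3(BJ)/def2-SVP in the gas phase.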